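Which bonds have to be made in `CS(=O)(=O)/[CH:2]=[CH:5]/[CH:4]=[CH2:3].CCOC(=O)[C:7]#[CH:1]>>CCOC(=O)[C:7]1=[CH:1][CH2:3][CH:4]=[CH:5][C@H:2]1S(C)(=O)=O`, how high is the barrier of that step in two kinds of calculation, and what do I allow for on a next step of the same class?

Two bonds have to be made, C3-C1 and C2-C7. The step drawn here, read from left to right, is a Diels-Alder reaction with an alkyne as the dienophile. Turning an acyl group about its bond to the alkyne carbon can give more than one saddle point, and only one of them is given here, so its barrier is not shown to be the lowest; in a check of twelve reactions of ester and ketone alkynes (b3lyp-d3bj with def2-svp, three starts each, one group turned) two or three were found, the next about as high as the lowest on ten.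

Let us take the two molecules in turn. The diene is a chain of four carbons, with the double bonds C3-C4 and C5-C2 joined through the single bond C4-C5. C3 is a methylene end bearing two hydrogens, C4 and C5 bear one hydrogen each, and C2 at the far end bears one hydrogen and a methylsulfonyl group, attached through sulfur. The dienophile is an ethyl ester of a terminal alkyne, with the triple bond C1-C7: C1 bears one hydrogen, and C7 bears the ester group through its carbonyl carbon. Beside the two new bonds, C3-C4 drops to a single bond, C5-C2 drops to a single bond, C4-C5 rises to a double bond, and C1-C7 becomes a double bond. The product is a six-membered carbon ring. Its C3 is now a ring methylene, and its C2 is a stereocentre bearing the hydrogen and the methylsulfonyl group.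

Counted from the separated molecules: electronic energies, gas phase, geometries from B3LYP-D3(BJ)/def2-SVP throughout. This step's barrier reads 8.9 kcal/mol at B3LYP-D3(BJ)/def2-SVP and 18.6 kcal/mol at ωB97M-V/def2-TZVP, a move by +9.7 kcal/mol. The 377 steps of its class computed alike show +6.2 kcal/mol in the median for that change, eight of ten between +4.8 kcal/mol and +8.3 kcal/mol: this step lies over the upper end of that span. For a next step computed alike, put the ωB97M-V/def2-TZVP barrier at the B3LYP-D3(BJ)/def2-SVP barrier plus the class's median, allowance 2.1 kcal/mol: eight of ten or more of the steps counted came within the allowance. This step itself: 8.9 kcal/mol at B3LYP-D3(BJ)/def2-SVP against 18.6 kcal/mol at ωB97M-V/def2-TZVP, 9.7 kcal/mol apart; with the median added 15.1 kcal/mol, 3.5 kcal/mol apart: outside the allowance. This step is itself among the 377 steps counted.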